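Question: what does the step `[CH:9]#[CH:4].C[B:1](C)[Cl:2]>>C[B:1](C)/[CH:9]=[CH:4]\[Cl:2]` do to its atoms, and what does the calculation say of its two sides?

Two methyl groups and the chlorine Cl2 sit on boron B1 in `C[B:1](C)[Cl:2]`, and one hydrogen sits on each of the triply bonded carbons C9 and C4 in the alkyne `[CH:9]#[CH:4]`. As drawn, from left to right, this step is a haloboration of an alkyne, boron and the halogen adding to one side over four centres. The right side holds one molecule, the alkenyl borane `C[B:1](C)/[CH:9]=[CH:4]\[Cl:2]`. Two bonds are new there: C9-B1 joins boron to one alkyne carbon, and C4-Cl2 joins the chlorine to the other. One bond is gone: B1-Cl2. At B1, the alkenyl carbon C9 stands where Cl2 stood. The link between C9 and C4, triple on the left, is drawn double on the right, with B1 on C9 and Cl2 on C4 cis to each other across it.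

A reaction energy here is the product side's energy less the reactant side's, taken between the separate, relaxed molecules of the two sides; throughout this class two molecules become one; the geometries, the harmonic frequencies and the energies all come from one level, B3LYP-D3(BJ)/def2-SVP in the gas phase. This step's reaction energy is -17.4 kcal/mol in electronic energy and -14.0 kcal/mol with zero-point energy: a correction of +3.4 kcal/mol. The correction is a change in zero-point energy, the energy that every vibration keeps even at absolute zero: one molecule made from two has more vibrations than the two had together. Whatever the class, over 22,029 computed steps in which two molecules become one, the largest with 28 non-hydrogen atoms, the corrections centre on a median of +4.5 kcal/mol, with four in five between +3.4 kcal/mol and +5.6 kcal/mol; without a class to go by, the estimate is the electronic reaction energy plus 4.5 kcal/mol, give or take 1.1 kcal/mol. That margin comes from the classes counted, most of them cycloadditions, and holds less often outside them. For the 62 steps counted in this class alone the correction has a median of +2.7 kcal/mol and spans +2.4 kcal/mol to +3.1 kcal/mol in four cases of five; the step told here stands over that range. For a further step of the class: add 2.7 kcal/mol to its electronic reaction energy to obtain the one with zero-point energy; margin 0.4 kcal/mol (how far that range reaches from its median); both margins are on the correction between the two kinds of energy, neither on the level's own error. For this step the count of molecules alone leads to -12.9 kcal/mol, the calculation to -14.0 kcal/mol: a gap of 1.1 kcal/mol, inside the count's margin of 1.1 kcal/mol. The class's rule on this step: -17.4 kcal/mol plus 2.7 kcal/mol gives -14.7 kcal/mol, 0.7 kcal/mol from the computed -14.0 kcal/mol, outside the class's margin of 0.4 kcal/mol; on this step the class's rule is the closer of the two.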